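On both sides of the step every bond stays in place, and start and end share one drawing. The step, each time, is the passage of two joined aromatic rings through one plane. Each molecule here joins a pair of aromatic ring systems through one single bond, and that bond is the axis I want you to watch. The source of energies and structures is OrbMol v2, which is a neural network potential.

Take compound P, `c12[c:5]([c:3](-[c:7]3[cH:8]n(c(=O)c4cccc[c:6]43)CC(C)(C)C)[c:1]([CH3:2])n1CC(=O)O)cc(F)cc2`. An indole, with a carboxymethyl chain on its ring nitrogen and a fluorine on its benzene ring, is bonded through C3 to C7 of an isoquinolone, which has a neopentyl group on its ring nitrogen. Around C3-C7 of compound P, C1 bears a methyl group, C5 belongs to a fused ring, C6 belongs to a fused ring and C8 bears a hydrogen.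

Next is compound Q, `[nH]1c(C)[n:9][c:12]2[n:11](-[c:13]3[c:15](C)cc(Cl)c[cH:14]3)[n:16]c(c2c1=O)SC`. Here a pyrazole fused to a pyrimidinone holds a methylthio group on carbon, and its ring nitrogen N11 is bonded to C13 of a benzene ring with a chlorine on it. Of the four atoms beside the axis of compound Q, C12 belongs to a fused ring, N16 is bare, C15 bears a methyl group and C14 bears a hydrogen.

Last comes compound R, `c1c[c:22]2c(c(n(CCn3cncc3)[n:23][c:20]2-[c:21]2[cH:18]ccc[c:17]2[C:19](=O)OCC)=O)cc1`. An ethyl benzoate is bonded through C21 to C20 of a phthalazinone, whose ring nitrogen carries an ethyl chain ending in an imidazole. Around C21-C20 of compound R, C18 bears a hydrogen, C17 bears an acyl carbon, N23 is bare and C22 belongs to a fused ring.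

How do the barriers rank? To read that from the drawings, walk each ring past its partner and see which atoms meet on each edge. In the flat form of compound P C1 lines up with C8, and C5 with C6. Where C1 of compound P passes C8, H2···H8 closes to 2.10 Å at the top of the barrier. The angle between the two ring planes of compound P is about 65° in the starting form, 16° at the top of the barrier and about 70° in the final form.

Turn now to the pyrazole and its benzene ring. In the flat form of compound Q C12 lines up with C14, and N16 with C15. On the edge where C12 of compound Q faces C14, the closest contact at the top of the barrier is N9···H14 at 2.12 Å. At the top of the barrier the twist of one ring against the other of compound Q comes to 0°; it is about 55° in the starting form and about 55° in the final form.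

The benzoate and the phthalazinone go through the same exercise. At the top of the barrier C17 of compound R faces N23 and C18 faces C22. On the edge where C17 of compound R faces N23, the closest contact at the top of the barrier is C19···N23 at 2.48 Å. The angle between the two ring planes of compound R goes from about 85° in the starting form to 4° at the top of the barrier and to about 70° in the final form. A turn about C19-C17 of compound R comes with the motion. C19 is the ester carbon, and C17 is the ring atom that holds it.

Now for the energies. Gas-phase electronic energy is meant, measured from the first minimum. The calculation gives a 5.1 kcal/mol barrier for compound Q and a saddle point 11.9 kcal/mol above the start for compound R. It also finds a saddle point 23.4 kcal/mol above the start for compound P. A single starting conformer stands behind each barrier. End minus start of compound P comes to 0.2 kcal/mol, and the two count as level. The end minus the start of compound Q is 0.1 kcal/mol, too little to call one the lower. End minus start of compound R is 0.4 kcal/mol, too little to call one the lower. From the lowest barrier to the highest the order is compound Q, compound R, compound P. That ordering is the one to carry back to the drawings. These molecules differ in more than the groups beside the axis. Compound P carries a carboxylic acid, compound Q a methylthio group and a chlorine, and compound R an ethyl ester and an imidazole. Each molecule has a single located transition state here, and others may exist. Keep that in mind when you pass these numbers along to the team. The potential imitates ωB97M-V with def2-TZVPD.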